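Two bonds at silicon have to change in `COC(OC)/[CH:9]=[CH:2]/[CH2:1][Si:8](F)(F)F>>COC(OC)[C@H:9]([CH:2]=[CH2:1])[Si:8](F)(F)F`: Si8-C9 forms and Si8-C1 breaks. In the same step C1-C2 rises to a double bond and C2-C9 drops to a single bond. The starting material is an open chain with no ring in it. Three carbons carry the reaction: C1, a methylene carbon holding the silicon; C2, which bears one hydrogen; and C9, which bears one hydrogen as well and stands doubly bonded to C2. Si8 carries three fluorines, and in the starting material its one bond to carbon runs to C1. Next to C9 stands the acetal carbon, with two methoxy groups and one hydrogen on it. What is new in the product is a terminal vinyl group made of C2 and C1, with C1 now a methylene end, and a stereocentre at C9. C9 now bears the trifluorosilyl group, the vinyl group, the acetal carbon and one hydrogen, and the drawing gives it one definite handedness.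

The numbers of 34 reactions of our own computing, each, as drawn, a 1,3-silyl shift of an allylsilane, stand together on a card (a summary in numbers, counted over reactions of one class) of this reaction's class; these reactions all start from an allylsilane with an (E) group at position 3 and three fluorines on silicon. Measured from the minimum at the reactant end of the path, every barrier here is an electronic energy at ωB97M-V/def2-TZVP//B3LYP-D3(BJ)/def2-SVP in the gas phase. The barriers on the card centre on a median of 47.0 kcal/mol and, for eight of ten, stay between 44.6 kcal/mol and 50.2 kcal/mol. For a member left out, the estimate by the others' median lies 1.5 kcal/mol from its calculated barrier on the mean; it comes within two kcal/mol for 71% of the members. Without this reaction in the count the card's median, its estimate, is 47.0 kcal/mol. 45.0 kcal/mol is the barrier from this reaction's own calculation. Among the card's barriers this one lies inside the span that holds eight of ten. The estimate came out 2.0 kcal/mol too high, a miss larger than the card's mean error of 1.5 kcal/mol. At the saddle point, in eight of ten of the card's reactions Si8-C9 measures between 2.14 Å and 2.20 Å; the card's estimate is 2.18 Å, the calculated length 2.18 Å; in eight of ten of the card's reactions Si8-C1 measures between 2.15 Å and 2.23 Å; the card's estimate is 2.21 Å, the calculated length 2.15 Å.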